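One substituent other than hydrogen sits on the atoms that react in `FC(F)(F)c1ccc([C@@H:8]2[CH2:7][CH:3]=[N:1]2)cc1>>FC(F)(F)c1ccc(/[CH:8]=[N:1]/[CH:3]=[CH2:7])cc1`: C8 bears a phenyl ring, and that phenyl ring carries a trifluoromethyl group para to C8. In the reactant `FC(F)(F)c1ccc([C@@H:8]2[CH2:7][CH:3]=[N:1]2)cc1`, the neighbours of C8 are N1 and C7, and C8 also bears one hydrogen. C7 is a methylene carbon with two hydrogens, and C3 bears one hydrogen. N1 is bonded to C8 and C3 alone. The reactant is a cyclic imine with a four-membered ring, running through C8, C7, C3 and N1 in that sequence, and its double bond joins C3 and N1. The step drawn here, read from left to right, is a four-electron ring opening of a 1-azetine.

Setting the two sides against each other, the atoms stay the same and the connections among them shift. C7-C8 breaks. It is the one bond of the reactant that is lost, and the ring opens there. C3-N1 drops to a single bond. C7-C3 rises to a double bond. N1-C8 rises to a double bond. The product `[CH2:7]=[CH:3]/[N:1]=[CH:8]/c1ccc(C(F)(F)F)cc1` is an open chain, running through C8, N1, C3 and C7 in that sequence, with two double bonds linked through the single bond C3-N1.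

Each atom's substituents can be traced across the arrow. C7 ends as a terminal methylene carbon, still with its two hydrogens. C3 ends as a vinyl carbon attached to nitrogen, with its one hydrogen. The aryl group stays on C8, which is now the carbon of an imine and retains its hydrogen. Hydrogens and groups all remain on the atoms that bear them in the reactant. C8 is a stereocentre in the reactant, where hydrogen, the aryl group, N1 and C7 are its four different neighbours. In the product C8 has three neighbours, and the stereocentre is gone. The trifluoromethyl group stands on the phenyl ring, at a distance from C8 across that ring. The aryl group on C8 is thus the one substituent next to C7 and N1, while C3 carries none of its own.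

Energies are electronic, at B3LYP-D3(BJ)/def2-SVP in the gas phase, counted from the minimum at the reactant end of the path; how far a bond has come means the share made of its change in Wiberg bond order between the path's two ends. The barrier comes to 26.4 kcal/mol, the reaction energy to -12.8 kcal/mol. The saddle point has C7-C8 at 2.10 Å (bond order 0.57). The breaking bond has come 44% of its way at the saddle point; the 284 steps of its class computed alike show a median of 46%, eight of ten between 44% and 50%: this step lies at the lower edge of that span, within a point of its end. Up to a reaction energy of -6.2 kcal/mol, their median, these steps make up the more downhill half, with saddle points at a median of 45%; the other half at 47%: in this class the bonds have come less far at the saddle points of the more downhill steps; this step is of the more downhill half. Beside two other classes computed alike, from the most downhill on, each with its median reaction energy and the median of how far the bonds have come at its saddle points: a 1,3-dipolar cycloaddition of an azomethine ylide to an alkene, 258 steps: -43.0 kcal/mol, 27%; a rearrangement of an isocyanide to a nitrile, 195 steps: -19.3 kcal/mol, 61%; this step's class, 284 steps: -6.2 kcal/mol, 46%. A next step of this step's class has 4 points to allow for around the class's median: eight of ten or more of its steps keep within that; less far the more downhill that next step is.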